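Read off the drawing, the carbon that gives up a hydrogen carries a methyl group and an oxazole ring, and the imine carbon that receives one is a methylene end: `C[C@H:8](c1ncco1)[OH:6].C[N:9]=[CH2:2]>>C[C:8](c1ncco1)=[O:6].C[NH:9][CH3:2]`. As drawn, from left to right, this step is an uncatalysed transfer of two hydrogens from an alcohol to an imine. In the alcohol, C8 bears four different groups: a methyl group, the ring, the hydroxyl oxygen O6 and H8. The ring is five-membered, with one nitrogen and one oxygen, and it joins C8 through the carbon that lies between those two ring atoms. In the imine, C2 is double-bonded to N9, and N9 carries a methyl group. H8 passes from C8 to C2: H8-C8 breaks and H8-C2 forms. H6 passes from O6 to N9: O6-H6 breaks and H6-N9 forms. C8-O6 rises to a double bond, and the product is a ketone with the ring and the methyl group on its carbonyl carbon C8. C2-N9 drops to a single bond, and the product is dimethylamine, with C2 as the second methyl group on N9. The ketone has no stereocentre at C8. The barriers told here are electronic energies, all at B3LYP-D3(BJ)/def2-SVP; nothing was optimised in a solvent model: the gas-phase geometries are kept, and the energy in such a model is computed on them as they are; as its zero a barrier has the separated molecules. The barrier of this step is 17.6 kcal/mol in the gas phase, 17.4 kcal/mol in a conductor-like polarizable continuum model of acetonitrile, and the shift is -0.2 kcal/mol. Looking at all 167 counted steps of this class, this change of medium moves the barrier by +1.3 kcal/mol in the median; +0.6 kcal/mol to +1.9 kcal/mol covers eight of ten steps; this step belongs to those counted and lies below that span. If a further step of this class is in question, add 1.3 kcal/mol to its barrier in the gas phase to estimate the one in the conductor-like model of acetonitrile; that estimate has a margin of 0.7 kcal/mol (so far does the span reach from its median); the margin tells how well the one medium's barrier can stand in for the other's, nothing on the continuum model's accuracy; the margin of this class is larger than half of its median shift (0.7 kcal/mol against 1.3 kcal/mol): in eight of ten counted steps the barrier shifts the same way, by +0.6 kcal/mol at one end and +1.9 kcal/mol at the other. Taking this step as the case, 17.6 kcal/mol plus 1.3 kcal/mol is 18.9 kcal/mol; the barrier computed in the conductor-like model of acetonitrile is 17.4 kcal/mol, a distance of 1.5 kcal/mol, outside the margin; had nothing been added, only 0.2 kcal/mol would lie between the two: this step is served better without the rule. B3LYP-D3(BJ)/def2-SVP puts this step's gas-phase barrier too low: on the same geometries ωB97M-V/def2-TZVP gives 29.5 kcal/mol.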